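The question is how high the barrier of the step `[CH2:4]=[NH+:6][CH2-:9].COC(OC)[CH:5]=[CH2:2]>>COC(OC)[C@@H:5]1[CH2:9][NH:6][CH2:4][CH2:2]1` lies, how long its two forming bonds are at the transition state, and where on the path that transition state stands.

On seeing the structures the forecaster thought of the three-atom unit as a dipole with negative charge shared over its two end carbons. As drawn, from left to right, this step is a 1,3-dipolar cycloaddition of an azomethine ylide to an alkene. Partner A is `[CH2:4]=[NH+:6][CH2-:9]`, which bears C4, N6 and C9, and partner B is `[CH2:2]=[CH:5]C(OC)OC`, which bears C2 and C5. As drawn, a double bond joins C4 to N6 in partner A, with the positive charge on N6 and the negative charge on C9. In partner B a double bond joins C2 to C5, and C5 bears the dimethoxymethyl group. C4-C2 forms at one end and C9-C5 forms at the other, so a ring of five atoms closes with N6 in it. C4-N6 drops to a single bond, and C2-C5 drops to a single bond.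

The forecaster pictured partner A as high-lying and electron-rich, so that its filled orbital should meet the empty orbital of the alkene. The forecaster judged the dimethoxymethyl group to be neither a strong acceptor nor a conjugating donor. Partner B should therefore react less readily than an activated alkene, but the reactivity of partner A should offset part of that. The forecaster concluded that the height of the barrier would stem from this balance. The forecaster reasoned that any asymmetry would come from the alkene because the two ends of the dipole would be alike. The forecaster expected bond formation to run further at C2. It reasoned that C2 would be the freer end and that C5 would carry a developing charge stabilised beside the dimethoxymethyl group. C4-C2 should therefore be the shorter forming bond, and C9-C5 should lag it in length. Long forming bonds and little pyramidalization at C2 and C5 should place the transition state early on the path, and a strongly exothermic ring closure should do the same.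

How high, then, is the saddle point? For the energies, the level is M06-2X/def2-TZVP//B3LYP-D3(BJ)/def2-SVP in the gas phase, the energies are given in electronic energy and a barrier is counted from the separated molecules, unless something else is named. The calculation gives a barrier of 1.9 kcal/mol above the complex of the two partners, in electronic energy at M06-2X/def2-TZVP//B3LYP-D3(BJ)/def2-SVP in the gas phase. The same saddle point also has a barrier of -2.3 kcal/mol above the separated molecules, in electronic energy at M06-2X/def2-TZVP//B3LYP-D3(BJ)/def2-SVP in the gas phase. The blind forecast of 9.0 kcal/mol for the barrier in electronic energy above the separated molecules at M06-2X/def2-TZVP//B3LYP-D3(BJ)/def2-SVP in the gas phase was 11.3 kcal/mol too high. The minus sign means that the saddle point lies below the separated molecules, which first bind to a complex 4.2 kcal/mol below them. Ring formation as a whole comes with a reaction energy of -73.2 kcal/mol between the separate, relaxed molecules of the two sides, in electronic energy at M06-2X/def2-TZVP//B3LYP-D3(BJ)/def2-SVP in the gas phase.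

What does it cost to bend the partners into their saddle-point shapes? The electronic distortion energy of partner A at B3LYP-D3(BJ)/def2-SVP in the gas phase, 4.0 kcal/mol, is larger than that of partner B, 2.4 kcal/mol. Against this stands an electronic interaction energy of -11.2 kcal/mol between the two distorted partners at the transition state at B3LYP-D3(BJ)/def2-SVP in the gas phase.

How long are the forming bonds at the saddle point? The optimised structure has C4-C2 measuring 2.56 Å at the transition state. The forecast of 2.20 Å for C4-C2 was 0.36 Å too short. The other forming bond shows C9-C5 measuring 2.55 Å. The forecast of 2.35 Å for C9-C5 was 0.20 Å too short. The closed ring has C4-C2 measuring 1.55 Å at the product end of the path and C9-C5 measuring 1.56 Å.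

The electrons come next, and here by bond order is meant the Wiberg bond order in the IAO basis, by charge the IAO charge, at B3LYP-D3(BJ)/def2-SVP. How much charge has crossed between the partners? At this point partner A has given up 0.13 e of charge at the transition state, and partner B has taken up 0.13 e of charge at the transition state.

Where do the changing bonds stand? The new bonds appear as C4-C2 with a bond order of 0.22 at the transition state and C9-C5 with a bond order of 0.20. The bonds that the partners bring with them appear as C4-N6 with a bond order of 1.35, C2-C5 with a bond order of 1.72 and N6-C9 with a bond order of 1.37. Measured against the whole path, C4-C2 stands at 19% of its change in bond order, and C9-C5 stands at 18% of its change in bond order. C4-C2 and C9-C5 are about equally far along at the transition state, with a synchronicity of 0.97 at the transition state. The two forming bonds have made 18% of their change in bond order on average at the transition state. The blind forecast that the transition state would be early holds: the transition state is early.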